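`C/[N+:8]([CH2-:9])=[CH:2]/C#N.C/[CH:5]=[N:7]/C`

Two bonds have to be made, C2-C5 and C9-N7, in the reaction `C/[N+:8]([CH2-:9])=[CH:2]/C#N.C/[CH:5]=[N:7]/C>>C[N:8]1[CH2:9][N:7](C)[C@@H:5](C)[C@@H:2]1C#N`. Nothing is drawn as broken outright; C5-N7 and C2-N8 each drop to a single bond. Take nothing on trust, the labels included, and read the atoms off the structures.

The dipole is `[CH2-:9]/[N+:8](C)=[CH:2]\C#N`. C2 carries the cyano group, one hydrogen and a double bond to N8, and N8 has a formal positive charge and a methyl group. C9 is a methylene end with a formal negative charge, bonded to N8. The imine is `C/[CH:5]=[N:7]/C`. C5 carries a methyl group, one hydrogen and a double bond to N7, and N7 carries the other methyl group. C2 is to bond to C5, so the carbon with the cyano group comes to stand next to the carbon with the methyl group. C9 is to bond to N7, so C9 ends up between the two nitrogen atoms.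

The drawn product, `C[C@H:5]1[C@H:2](C#N)[N:8](C)[CH2:9][N:7]1C`, holds a five-membered ring of three carbon atoms and two nitrogen atoms. Neither formal charge remains in it as drawn, and each nitrogen atom keeps its methyl group. C2 and C5 are both stereocentres in that drawing.

The step drawn here, read from left to right, is a 1,3-dipolar cycloaddition of an azomethine ylide to an imine. The calculation treats the endo transition state, with the methyl group on C5 pointing to the side of N8.

Now the numbers, and what they mean. Energies are given in electronic energy at B3LYP-D3(BJ)/def2-SVP in the gas phase and a barrier is counted from the complex of the two partners, unless something else is named. Charges are IAO charges and bond orders are Wiberg bond orders in the IAO basis.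

What separates C2 from C5, and C9 from N7, at the reactant end of the stretch? In the calculation, the point at 2% of the stretch of the path in which the bonds change has an electronic energy at B3LYP-D3(BJ)/def2-SVP in the gas phase of 3.6 kcal/mol above the complex of the two partners, with 2.79 Å for C2-C5 (bond order 0.06), 2.64 Å for C9-N7 (0.06).

Where does the transition state lie? The transition state comes at 45% of the stretch of the path in which the bonds change.

How high does it stand? The calculation gives a barrier of 11.1 kcal/mol in electronic energy above the complex of the two partners at B3LYP-D3(BJ)/def2-SVP in the gas phase. Beside that stands a barrier of 12.2 kcal/mol in electronic energy above the complex of the two partners at ωB97M-V/def2-TZVP//B3LYP-D3(BJ)/def2-SVP in the gas phase.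

And how far along are the two forming bonds there? At the transition state the two forming bonds stand, on average, at 34% of their change in bond order; under 40% counts as early and over 60% as late, so it is early; the per cent of the stretch measures something else, the place on the way. The path runs in one stage.

How long are C2-C5 and C9-N7 towards the product side of the stretch? The point at 96% of the stretch of the path in which the bonds change has an electronic energy at B3LYP-D3(BJ)/def2-SVP in the gas phase of 24.6 kcal/mol below the complex of the two partners, with 1.70 Å for C2-C5 (bond order 0.88), 1.55 Å for C9-N7 (0.93).

From the point at 96% of that stretch the energy has 13.1 kcal/mol yet to fall to the minimum at the product end of the path. The step has a reaction energy that comes to -37.7 kcal/mol in electronic energy between the minima at the two ends of the path at B3LYP-D3(BJ)/def2-SVP in the gas phase.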